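The 4-pyridyl member is `[CH2:3]=[S+:2][O-:1].C[C:5](C)=[CH:7]c1ccncc1>>C[C:5]1(C)[O:1][S:2][CH2:3][C@@H:7]1c1ccncc1`, and the oxazol-2-yl member is `[CH2:3]=[S+:2][O-:1].C[C:5](C)=[CH:7]c1ncco1>>C[C:5]1(C)[O:1][S:2][CH2:3][C@@H:7]1c1ncco1`. Read from left to right, both reactions drawn here are of one class: each is a 1,3-dipolar cycloaddition of a sulfine (a thiocarbonyl oxide) to an alkene.

Both members start from one sulfine, `[CH2:3]=[S+:2][O-:1]`, a chain of three atoms: the methylene carbon C3 is double-bonded to S2, which carries a formal positive charge and is singly bonded to O1, which carries a formal negative charge. Both alkenes also share one core: C5 carries two methyl groups and is double-bonded to C7, which carries one hydrogen and the group that differs. The ends of the sulfine chain add across this double bond: C3-C7 forms and O1-C5 forms. C3-S2 drops to a single bond, C7-C5 drops to a single bond, and no bond breaks as drawn. The changed group sits directly on C7, an atom that gains a bond. In the 4-pyridyl member it is a six-membered ring with one nitrogen, joined through the carbon opposite that nitrogen. In the oxazol-2-yl member it is a five-membered ring with one oxygen and one nitrogen, joined through the carbon between them. Each product is a saturated ring of five atoms, running O1, S2, C3, C7, C5 and back to O1, with no formal charges. C5 keeps its two methyl groups, and C7 keeps its hydrogen and the ring of its member.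

Which barrier is the lower is said only for gaps over 1.0 kcal/mol; the zero of both barriers is the separated molecules; both kinds of energy rest on the geometries computed at B3LYP-D3(BJ)/def2-SVP, and the harmonic frequencies are computed there too; the barriers are given at B3LYP-D3(BJ)/def2-SVP, in the gas phase, all of them; a zero-point-corrected energy holds the electronic energy and the zero-point energy of the harmonic vibrations.

The 4-pyridyl member's barrier stands at 7.3 kcal/mol and the oxazol-2-yl member's at 8.6 kcal/mol in electronic energy; the gap is 1.3 kcal/mol, and the lower barrier is the 4-pyridyl member's.

In the zero-point-corrected energy the calculation gives 8.8 kcal/mol for the 4-pyridyl member and 9.9 kcal/mol for the oxazol-2-yl member, a gap of 1.1 kcal/mol with the 4-pyridyl member as the lower.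

Going from electronic energy to the zero-point-corrected energy, the barrier of the 4-pyridyl member moves by +1.5 kcal/mol, that of the oxazol-2-yl member by +1.3 kcal/mol: the gap (the oxazol-2-yl member's barrier less the 4-pyridyl member's) goes from +1.3 kcal/mol to +1.1 kcal/mol and so moves by 0.2 kcal/mol.

Over 436 counted pairs, made of 356 reactions of this class, a single barrier moves by a median of 1.5 kcal/mol, the gap of a pair by a median of 0.1 kcal/mol, signs left aside; eight of ten gaps stay within 0.3 kcal/mol; 297 of the pairs have a gap that is called in electronic energy: in the zero-point-corrected energy the order is kept in 288 of these, turned round in none and too close to call in 9; this pair is among those counted.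

As for a further pair of this class, the gap in electronic energy carries over to the zero-point-corrected energy as it is, within 0.3 kcal/mol in eight cases of ten; the barriers themselves move at least twice as far: 1.5 kcal/mol in the median against 0.1 kcal/mol; these numbers leave aside how near the harmonic treatment comes to the truth.

Here the gap moves by 0.2 kcal/mol, which is within the allowance of 0.3 kcal/mol; and the order stands: the lower barrier is the 4-pyridyl member's in electronic energy and in the zero-point-corrected energy.

How often such an estimate holds was counted on some computed cases of the class; for further cases it may hold less often.

The def2-SVP basis is too small for the bonds of oxidised sulfur. On the same geometries the more reliable ωB97M-V/def2-TZVP gives electronic barriers of 18.0 kcal/mol for the 4-pyridyl member and 18.5 kcal/mol for the oxazol-2-yl member.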